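`C[C:9](O)=[O:4].[H]/N=[CH:3]/C>>[H]/N=[C:3](/C)[O:4][C@H:9](C)O` is the first reaction, and `[C-:12]#[O+:6].[H]/N=[CH:8]\[NH:11]N>>[H]/N=[CH:8]\[C:12](=[O:6])[NH:11]N` is the second reaction. The labels mark the reacting atoms, and each label belongs to one drawing.

The first reaction takes in acetic acid, `C[C:9](O)=[O:4]`. In it C9 carries a methyl group, a hydroxyl group and a double bond to O4: a carboxylic acid group. Beside it stands an imine, `[H]/N=[CH:3]/C`. There C3 carries a methyl group and H3, and a double bond joins C3 to a nitrogen that bears a hydrogen of its own.

Four bonds change. C3-H3 breaks, and H3 moves over to C9, where C9-H3 forms. O4 binds to C3, so O4-C3 forms as well. C9-O4 drops to a single bond. Two bonds form and one breaks, and at the transition state the reacting atoms form a ring of four atoms.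

On the right stands `[H]/N=[C:3](/C)[O:4][C@H:9](C)O`. The carbon that held H3 now holds O4, and the double bond from C3 to nitrogen is still in place, with its hydrogen. C9 has four single bonds, to a methyl group, a hydroxyl group, O4 and the former H3, and the drawing marks it as a stereocentre. O4 now links C3 to C9, where at the start it was a carbonyl oxygen on C9 alone. The carboxylic acid group of the start is gone, while the methyl groups and the hydroxyl group stay on the carbons that bore them.

All barriers here stand at ωB97M-V/def2-TZVP on geometries from B3LYP-D3(BJ)/def2-SVP in the gas phase; each barrier is counted from the separated molecules. Zero-point and thermal terms come from a frequency calculation at B3LYP-D3(BJ)/def2-SVP, at 298.15 K.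

The barrier of the first reaction, kind by kind, in kcal/mol: 72.7 (electronic energy), 71.5 (with zero-point energy), 70.7 (enthalpy), 84.1 (free energy, harmonic, 1 atm), 82.1 (free energy, low modes after Grimme, 1 M).

Carbon monoxide goes into the second reaction, drawn as `[C-:12]#[O+:6]`: a triple bond between C12 and O6, with a formal minus charge on C12 and a formal plus charge on O6. Beside it stands `[H]/N=[CH:8]\[NH:11]N`. In that molecule C8 carries a hydrogen, a double bond to a nitrogen that bears a hydrogen of its own, and a single bond to N11. N11 carries a hydrogen and a terminal nitrogen with two hydrogens.

Four bonds change here too. N11-C8 breaks. C12-C8 forms and N11-C12 forms, so C12 comes to stand between the two atoms that were bonded at the start. C12-O6 goes from a triple bond as drawn to a double bond as drawn, and the two formal charges are gone. At the transition state three of the four named atoms form a ring, and a bond that changes lies outside it.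

The product is `[H]/N=[CH:8]\[C:12](=[O:6])[NH:11]N`. The bond between the two nitrogens runs through the drawing untouched, and every hydrogen stays on the atom that bore it. C12 is now a carbonyl carbon, with O6 as its oxygen, C8 on one side and N11 on the other. The double bond from C8 to nitrogen is still there, and the molecule holds an imine next to a carbonyl group.

From electronic energy to free energy, the second reaction's barrier in kcal/mol reads 73.1 (electronic energy), 73.1 (zero-point energy added), 72.1 (enthalpy), 83.3 (free energy, harmonic, 1 atm), 81.3 (free energy, low modes after Grimme, 1 M).

From 1 atm to 1 M both free-energy barriers fall by 1.9 kcal/mol at 298.15 K (RT ln 24.46): in each reaction two molecules become one saddle point. Apart from the standard state, the last step moves the first reaction's barrier by about -0.1 and the second's by about 0.0 kcal/mol: the low modes' treatment after Grimme.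

Return to the drawings. Each of them starts from a carbon-oxygen multiple bond and an imine double bond whose nitrogen bears a hydrogen, and each ends with that imine double bond intact. Each has two bonds that form, one that breaks, and one carbon-oxygen bond that goes down by one drawn order.

The atoms that move are another matter. In the one drawing a hydrogen shifts from carbon to carbon, and the oxygen of the acid makes the link to the imine carbon. In the other drawing carbon monoxide keeps its oxygen at the end of the new carbonyl group, and its carbon enters the bond between carbon and nitrogen. The drawings part in much else: hydroxyl and methyl groups stand in the one, a pair of bonded nitrogens in the other.

On the two drawings, one or more of the bonds that form or break in the first reaction end at a hydrogen atom, in the second reaction none does; both start from two molecules and end as one; the two are paired because their electronic barriers lie within 5.0 kcal/mol, their heavy atoms within three, they share no molecule and are not of one class. The two barriers lie within 1.0 kcal/mol of each other at both ends of the series, in electronic energy and in free energy (low modes after Grimme, 1 M). Zero-point energy gives -1.2, the step to enthalpy +0.2, the step to free energy +2.2 and the last step 0.0 kcal/mol to the first reaction's barrier less the second's: in sum +1.2 kcal/mol, from -0.4 kcal/mol in electronic energy to +0.8 kcal/mol in free energy (low modes after Grimme, 1 M); a plus raises the first reaction's barrier against the second's. The largest of the four parts is that of the step to free energy; that step leads in 42 of every 100 pairs of this kind (a hydrogen at the changing bonds in one reaction alone; both from two molecules to one) chosen as this one is, computed alike, in which one step leads at all; the parts of the step to free energy and of zero-point energy have opposite signs. Going from enthalpy to free energy (harmonic, 1 atm) moves the first reaction's barrier by +13.4 and the second reaction's by +11.2 kcal/mol: the first reaction's step is the higher by 2.2 kcal/mol. Of the first reaction's step of +13.4 kcal/mol from enthalpy to free energy (harmonic, 1 atm), translation gives +10.6, rotation +5.3, the vibrations -2.5 kcal/mol. The second reaction: translation +10.4, rotation +2.5, vibrations -1.7 kcal/mol: together the step of +11.2 kcal/mol from enthalpy to free energy (harmonic, 1 atm). The gap between the two steps comes from the motion of whole molecules (translation and rotation), 3.0 kcal/mol; 0.8 kcal/mol of it is taken back by the vibrations; in 82 of 100 pairs of this kind in which this step leads the larger of the two differences comes from the motion of whole molecules. As in 67 of 100 pairs of this kind, the reaction with a hydrogen among the atoms whose bonds form or break has the lower zero-point step; this share is counted over all pairs of the kind, and asks only which zero-point step is the lower.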